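`Br[C:1]#[N+:3][O-:9].C/[CH:4]=[CH:5]/C`

Five atoms make up the ring at the saddle point of this step, C1, N3, O9, C5 and C4: `Br[C:1]#[N+:3][O-:9].C/[CH:4]=[CH:5]/C>>C[C@@H:4]1[C:1](Br)=[N:3][O:9][C@H:5]1C`. The step drawn here, read from left to right, is a 1,3-dipolar cycloaddition of a nitrile oxide to an alkene.

On the left, `[O-:9][N+:3]#[C:1]Br` carries the bromine on C1, and a chain runs from C1 through N3 to O9, with a formal positive charge on N3 and a formal negative charge on O9. Its partner `C/[CH:4]=[CH:5]/C` has a double bond between C4 and C5, and each of these two carbons carries one methyl group. Two bonds form: C1-C4 and O9-C5. C4-C5 drops to a single bond. C1 and N3, drawn with a triple bond on the left, stand joined by a double bond on the right. The product `C[C@@H:5]1[O:9][N:3]=[C:1](Br)[C@H:4]1C` holds a five-membered ring, and the bromine stays on C1.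

The saddle point and the minima on both sides were optimised at B3LYP-D3(BJ)/def2-SVP, and every other level in this discussion is a single point on those structures. What does each of those levels do to the barrier of this step? What barrier and what reaction energy stand at each level? The comparison concerns this one saddle point and ranks none of the levels.

Here the level is B3LYP-D3(BJ)/def2-SVP in the gas phase, energies are told in electronic energy and a barrier is measured from the separated molecules, save where something else is named. Four shifts come first, each counted from the level of the geometry. The first shift stays with the basis set of that level: going from B3LYP-D3(BJ)/def2-SVP to B3LYP/def2-SVP//B3LYP-D3(BJ)/def2-SVP, in electronic energy in the gas phase, raises the barrier, counted from the separated molecules, by 6.9 kcal/mol. The second changes the basis set alone: going from B3LYP-D3(BJ)/def2-SVP to B3LYP-D3(BJ)/def2-TZVP//B3LYP-D3(BJ)/def2-SVP, in electronic energy in the gas phase, raises the barrier, counted from the separated molecules, by 1.6 kcal/mol. The third changes the functional alone: going from B3LYP-D3(BJ)/def2-SVP to PBE0-D3(BJ)/def2-SVP//B3LYP-D3(BJ)/def2-SVP, in electronic energy in the gas phase, moves the barrier, counted from the separated molecules, by 1.0 kcal/mol: the two values count as about the same. The fourth changes functional and basis set in one move: going from B3LYP-D3(BJ)/def2-SVP to PBE0-D3(BJ)/def2-TZVP//B3LYP-D3(BJ)/def2-SVP, in electronic energy in the gas phase, raises the barrier, counted from the separated molecules, by 2.3 kcal/mol.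

Now the barriers themselves, in the same order, with the level of the geometry at the head of the row. Level after level on the same structures (the saddle point and the minima on both sides, from B3LYP-D3(BJ)/def2-SVP), the barrier in electronic energy above the separated molecules in the gas phase reads 5.9 kcal/mol at B3LYP-D3(BJ)/def2-SVP, 12.8 kcal/mol at B3LYP/def2-SVP, 7.5 kcal/mol at B3LYP-D3(BJ)/def2-TZVP, 6.9 kcal/mol at PBE0-D3(BJ)/def2-SVP and 8.2 kcal/mol at PBE0-D3(BJ)/def2-TZVP.

The reaction energies take the same order, and they compare the two sides of the arrow as separate molecules. The calculation assigns the step a -52.0 kcal/mol reaction energy in electronic energy between the separate, relaxed molecules of the two sides at B3LYP-D3(BJ)/def2-SVP in the gas phase. Next in the row stands a -45.2 kcal/mol reaction energy in electronic energy between the separate, relaxed molecules of the two sides at B3LYP/def2-SVP//B3LYP-D3(BJ)/def2-SVP in the gas phase. The third entry is a -49.1 kcal/mol reaction energy in electronic energy between the separate, relaxed molecules of the two sides at B3LYP-D3(BJ)/def2-TZVP//B3LYP-D3(BJ)/def2-SVP in the gas phase. The fourth entry is a -58.0 kcal/mol reaction energy in electronic energy between the separate, relaxed molecules of the two sides at PBE0-D3(BJ)/def2-SVP//B3LYP-D3(BJ)/def2-SVP in the gas phase. The row closes with a -56.6 kcal/mol reaction energy in electronic energy between the separate, relaxed molecules of the two sides at PBE0-D3(BJ)/def2-TZVP//B3LYP-D3(BJ)/def2-SVP in the gas phase.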